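Two carbons carry this case, and the drawing of the reactant, `Fc1ccc([CH2:9][C:5][Cl:1])cc1`, shows what sits on each. C5 bears the chlorine Cl1 and has one other neighbour, C9; it is the carbene carbon and carries no hydrogen. C9 is a methylene carbon: it carries two hydrogens, one of them named H9, and it joins C5 to a fluorophenyl ring, with the fluorine on the ring position opposite C9. The ring and its fluorine stand apart from the reacting atoms, and none of their bonds changes in the drawing.

The reaction as drawn moves H9 from one carbon to its neighbour: `Fc1ccc([CH2:9][C:5][Cl:1])cc1>>Fc1ccc(/[CH:9]=[CH:5]\[Cl:1])cc1`. H9-C5 forms and H9-C9 breaks. C9-C5 rises to a double bond, with the ring on one of its carbons and the chlorine on the other. Reactant and products hold the same atoms: the step adds nothing and loses nothing.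

Both paths start from this one reactant and make and break these same bonds. They go by the name of their product. On the Z-alkene path the product is `Fc1ccc(/C=C\Cl)cc1`, with the chlorine and the ring on the same side of the double bond; on the E-alkene path it is `Fc1ccc(/C=C/Cl)cc1`, with the two on opposite sides. The fork lies in the arrangement around one double bond, and the migrating hydrogen travels between the same two carbons in both cases.

Three questions are open. How far have the changing bonds come at each transition state? How high is each barrier? And how do the two reaction energies compare?

The transition states come first, and the measure for them is the share of each bond's change in bond order made by the saddle point. By bond order is meant the Wiberg bond order in the IAO basis, at B3LYP-D3(BJ)/def2-SVP. Set side by side, the two paths are about the same in the mean share of their change in bond order that the two forming and breaking bonds have made, the share of its change in bond order that H9-C5 has made, the share of its change in bond order that H9-C9 has made and the synchronicity, all at the transition state.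

The next question concerns the energies. The setting, unless another is named: electronic energy, ωB97M-V/def2-TZVP//B3LYP-D3(BJ)/def2-SVP, the gas phase, with a barrier measured from the reactant at its lowest located minimum. Each path has its barrier in this setting, and the two stand in one comparison: from the E-alkene path to the Z-alkene path the barrier in electronic energy above the reactant at its lowest located minimum at ωB97M-V/def2-TZVP//B3LYP-D3(BJ)/def2-SVP in the gas phase goes up by 2.2 kcal/mol, from 7.7 kcal/mol to 9.9 kcal/mol. On these barriers, the E-alkene path is favoured over the Z-alkene path, of the paths computed.

The ends of the two paths are the next thing to look at. Both products are alkenes built from the same atoms, and they differ in the arrangement at the double bond alone. For the step as a whole, the reaction energy in electronic energy between the reactant and the product, each at its lowest located minimum at ωB97M-V/def2-TZVP//B3LYP-D3(BJ)/def2-SVP in the gas phase on the E-alkene path, -60.0 kcal/mol, and that on the Z-alkene path, -59.4 kcal/mol, are about the same.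

The two saddle points can also be read at the level used for their geometries, and the reader can set the gap there beside the one already given. There, the barrier in electronic energy above the reactant at its lowest located minimum at B3LYP-D3(BJ)/def2-SVP in the gas phase on the E-alkene path, 8.1 kcal/mol, is lower than that on the Z-alkene path, 9.2 kcal/mol.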